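Start with the two partners, as drawn. In `CS/[CH:8]=[CH:6]/[CH:4]=[CH2:7]` a methylthio group sits on C8, one end of the diene, and the other end, C7, is a methylene end. In `c1cc(C[CH:3]=[O:1])ccn1` the aldehyde carbon C3 carries one hydrogen and a methylene group that links it to a pyridine ring, and O1 is its carbonyl oxygen. They end up as `CS[C@H:8]1[CH:6]=[CH:4][CH2:7][C@H:3](Cc2ccncc2)[O:1]1`, a six-membered ring with one oxygen in it.

As drawn, from left to right, this step is a hetero-Diels-Alder reaction of a diene with a heterodienophile.

What must change? Two bonds form: C7-C3 and C8-O1. C3-O1 drops to a single bond, C7-C4 and C6-C8 drop to single bonds, and C4-C6 rises to a double bond. The transition state here is the exo one, and its reacting atoms form a ring of six atoms.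

So how high is the barrier, and from where do you count it? One saddle point can carry several numbers, all of them correct. What follows is electronic energy at ωB97M-V/def2-TZVP on geometries from B3LYP-D3(BJ)/def2-SVP in the gas phase, with each barrier counted from the separated molecules, wherever nothing else is named. For this step the calculation gives a 17.9 kcal/mol barrier above the separated molecules, in electronic energy at ωB97M-V/def2-TZVP//B3LYP-D3(BJ)/def2-SVP in the gas phase.

Now move the zero. The two partners can also sit together in a complex. Start there and you have a 23.4 kcal/mol barrier above the complex of the two partners, in electronic energy at ωB97M-V/def2-TZVP//B3LYP-D3(BJ)/def2-SVP in the gas phase. And how far apart do the two zeros lie at the level of the geometries? Counted from the complex of the two partners the barrier in electronic energy at B3LYP-D3(BJ)/def2-SVP in the gas phase is 8.0 kcal/mol higher than counted from the separated molecules. One caution: in a basis of this size each partner borrows the other's basis functions once the two are close, which lowers the complex and the transition state by a few kcal/mol against the separated molecules (basis-set superposition).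

Next, keep the geometries and change only the level. Side by side, the barrier in electronic energy above the separated molecules in the gas phase, always with the saddle point and the minima on both sides as optimised at B3LYP-D3(BJ)/def2-SVP, comes to 12.2 kcal/mol at B3LYP-D3(BJ)/def2-SVP, 22.2 kcal/mol at B3LYP/6-31G(d), 15.8 kcal/mol at B3LYP-D3(BJ)/def2-TZVP, 15.5 kcal/mol at ωB97X-D/def2-SVP and 17.9 kcal/mol at ωB97M-V/def2-TZVP. What does each change amount to against the geometry's own level? Take them one at a time. Going from B3LYP-D3(BJ)/def2-SVP to B3LYP/6-31G(d)//B3LYP-D3(BJ)/def2-SVP, in electronic energy in the gas phase, raises the barrier, counted from the separated molecules, by 10.0 kcal/mol. Then, going from B3LYP-D3(BJ)/def2-SVP to B3LYP-D3(BJ)/def2-TZVP//B3LYP-D3(BJ)/def2-SVP, in electronic energy in the gas phase, raises the barrier, counted from the separated molecules, by 3.6 kcal/mol. And going from B3LYP-D3(BJ)/def2-SVP to ωB97X-D/def2-SVP//B3LYP-D3(BJ)/def2-SVP, in electronic energy in the gas phase, raises the barrier, counted from the separated molecules, by 3.3 kcal/mol.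

Last comes the surrounding medium: how far does a continuum move the count? One pair of models comes first: the barrier, counted from the separated molecules, rises by 1.4 kcal/mol on the way from the gas phase into a conductor-like polarizable continuum model of toluene, at B3LYP-D3(BJ)/def2-SVP, in electronic energy, and the barrier, counted from the separated molecules, rises by 1.8 kcal/mol on the way from the gas phase into the SMD (solvation model based on density) continuum model of toluene, at B3LYP-D3(BJ)/def2-SVP, in electronic energy. A second pair comes next: the barrier, counted from the separated molecules, rises by 2.8 kcal/mol on the way from the gas phase into a conductor-like polarizable continuum model of acetonitrile, at B3LYP-D3(BJ)/def2-SVP, in electronic energy, and the barrier, counted from the separated molecules, rises by 3.0 kcal/mol on the way from the gas phase into the SMD (solvation model based on density) continuum model of acetonitrile, at B3LYP-D3(BJ)/def2-SVP, in electronic energy.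

And where does the step lead? The step has a reaction energy that comes to -23.0 kcal/mol between the minima at the two ends of the path, in electronic energy at B3LYP-D3(BJ)/def2-SVP in the gas phase. It also has a reaction energy that comes to -26.1 kcal/mol between the minima at the two ends of the path, in electronic energy at ωB97M-V/def2-TZVP//B3LYP-D3(BJ)/def2-SVP in the gas phase.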